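Take the step as drawn and read it group by group: `Fc1cccc(/[CH:2]=[S+:9]/[O-:6])c1.CS[CH:4]=[CH2:7]>>CS[C@@H:4]1[C@@H:2](c2cccc(F)c2)[S:9][O:6][CH2:7]1`. On the left, C2 carries a hydrogen and a phenyl ring with a fluorine on it, and C2 is doubly bonded to S9. S9 holds O6, with a formal plus charge on S9 and a formal minus charge on O6. What sits on the partner? It is an alkene: C4 carries the methylthio group, and C7 is a methylene end.

Which bonds must form, then? You can see it from the product: C2-C4 forms and O6-C7 forms, so a five-membered ring closes through C2, S9, O6, C7 and C4. C2-S9 drops to a single bond, and C4-C7 drops to a single bond.

As drawn, from left to right, this step is a 1,3-dipolar cycloaddition of a sulfine (a thiocarbonyl oxide) to an alkene.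

The saddle point here is the exo one, and at it the reacting atoms form a ring of five atoms. That saddle point and the minima on both sides were optimised at B3LYP-D3(BJ)/def2-SVP, and every other level you meet today is a single point on those geometries. So what is open? How high is the barrier at each level? What are the reaction energies? How far does each barrier stand from the one at the geometry's own level?

Start with the convention: energies are given in electronic energy at B3LYP-D3(BJ)/def2-SVP in the gas phase, unless something else is named, and a barrier is counted from the separated molecules. At the geometry's own level, the calculation finds a 9.4 kcal/mol barrier in electronic energy above the separated molecules at B3LYP-D3(BJ)/def2-SVP in the gas phase. The next single point brings a 12.9 kcal/mol barrier in electronic energy above the separated molecules at M06-2X/6-31G(d)//B3LYP-D3(BJ)/def2-SVP in the gas phase. For the third level, you have a 9.1 kcal/mol barrier in electronic energy above the separated molecules at PBE0-D3(BJ)/def2-SVP//B3LYP-D3(BJ)/def2-SVP in the gas phase.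

Now the two ends of the path. The step comes with a reaction energy of -39.2 kcal/mol in electronic energy between the separate, relaxed molecules of the two sides at B3LYP-D3(BJ)/def2-SVP in the gas phase. The next single point brings a reaction energy of -47.9 kcal/mol in electronic energy between the separate, relaxed molecules of the two sides at M06-2X/6-31G(d)//B3LYP-D3(BJ)/def2-SVP in the gas phase. The third level gives a reaction energy of -46.5 kcal/mol in electronic energy between the separate, relaxed molecules of the two sides at PBE0-D3(BJ)/def2-SVP//B3LYP-D3(BJ)/def2-SVP in the gas phase.

And the shifts in the barrier, level by level? In electronic energy in the gas phase, the change from B3LYP-D3(BJ)/def2-SVP to M06-2X/6-31G(d)//B3LYP-D3(BJ)/def2-SVP raises the barrier, counted from the separated molecules, by 3.5 kcal/mol. For the remaining level, in electronic energy in the gas phase, the change from B3LYP-D3(BJ)/def2-SVP to PBE0-D3(BJ)/def2-SVP//B3LYP-D3(BJ)/def2-SVP moves the barrier, counted from the separated molecules, by 0.3 kcal/mol, which counts as about the same. Outside that comparison, ωB97M-V/def2-TZVP, which benchmarks usually find more accurate, gives this step a barrier of 21.5 kcal/mol and a reaction energy of -33.0 kcal/mol on the same geometries.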